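What sits on the reacting atoms? In `C[c:10]1[n:2][cH:7][cH:11][n:5][n:3]1` the ring carbon C10 bears a methyl group and stands between N2 and N3, while C11 bears a hydrogen and stands between C7 and N5. In `CC(=O)O[CH:6]=[CH2:1]` C6 bears the acetoxy group through its oxygen, and C1 is a bare methylene end. The step is drawn as `C[c:10]1[n:2][cH:7][cH:11][n:5][n:3]1.CC(=O)O[CH:6]=[CH2:1]>>CC(=O)O[C@@H:6]1[C@:10]2(C)[N:2]=[CH:7][C@@H:11]([N:5]=[N:3]2)[CH2:1]1`. As drawn, from left to right, this step is a Diels-Alder reaction of an azine with an alkene. Read from the drawing, two bonds form, C10-C6 and C11-C1, and C6-C1 drops to a single bond. N3-N5 and N2-C7 each rise to a double bond in the bicyclic product.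

How high should the climb be, judging by the structures alone? One would expect the ring, with its three nitrogens, to take up electron density from the alkene. The forecaster reasoned that the carbonyl would weaken the donation from the ester oxygen and that the alkene would be only mildly activated. It expected the methyl group on C10 to raise the barrier somewhat. For the overall energy, the forecaster reasoned that two new single bonds in place of two pi bonds would release energy. It judged that the lost ring stabilization and the weak azo linkage would take part of that back. It expected a net release smaller than for a plain diene.

A number means nothing until its convention is known. Throughout, energies are given in electronic energy at ωB97M-V/def2-TZVP//B3LYP-D3(BJ)/def2-SVP in the gas phase, unless something else is named, and a barrier is counted from the separated molecules. The saddle point stands at a barrier in electronic energy above the separated molecules at ωB97M-V/def2-TZVP//B3LYP-D3(BJ)/def2-SVP in the gas phase that comes to 24.0 kcal/mol. As for the height, the blind forecast of 26.0 kcal/mol for the barrier in electronic energy above the separated molecules at ωB97M-V/def2-TZVP//B3LYP-D3(BJ)/def2-SVP in the gas phase lies 2.0 kcal/mol over the calculated value and counts as a hit.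

Is bare electronic energy all that has to be known? Next comes a barrier in electronic energy with zero-point energy above the separated molecules at ωB97M-V/def2-TZVP//B3LYP-D3(BJ)/def2-SVP in the gas phase that comes to 25.9 kcal/mol. The enthalpy of activation is the heat that must go in to bring the starting molecules to the saddle point at constant pressure. For this step the calculation has a barrier in enthalpy above the separated molecules at ωB97M-V/def2-TZVP//B3LYP-D3(BJ)/def2-SVP in the gas phase that comes to 24.8 kcal/mol.

And the free energy? The harmonic treatment brings a barrier in free energy (harmonic, 1 atm) above the separated molecules at ωB97M-V/def2-TZVP//B3LYP-D3(BJ)/def2-SVP in the gas phase that comes to 40.2 kcal/mol. Handling the low modes after Grimme brings a barrier in free energy (low modes after Grimme, 1 atm) above the separated molecules at ωB97M-V/def2-TZVP//B3LYP-D3(BJ)/def2-SVP in the gas phase that comes to 40.5 kcal/mol. Does the standard state matter? The harmonic figure becomes a barrier in free energy (harmonic, 1 M) above the separated molecules at ωB97M-V/def2-TZVP//B3LYP-D3(BJ)/def2-SVP in the gas phase that comes to 38.3 kcal/mol. The Grimme figure becomes a barrier in free energy (low modes after Grimme, 1 M) above the separated molecules at ωB97M-V/def2-TZVP//B3LYP-D3(BJ)/def2-SVP in the gas phase that comes to 38.6 kcal/mol.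

From where should the count begin? A second starting point brings a barrier in electronic energy above the complex of the two partners at ωB97M-V/def2-TZVP//B3LYP-D3(BJ)/def2-SVP in the gas phase that comes to 28.0 kcal/mol. The same zero yields a barrier in free energy (low modes after Grimme, 1 atm) above the complex of the two partners at ωB97M-V/def2-TZVP//B3LYP-D3(BJ)/def2-SVP in the gas phase that comes to 30.7 kcal/mol.

Where does the step lead? The path has a reaction energy of -9.4 kcal/mol in electronic energy between the minima at the two ends of the path at ωB97M-V/def2-TZVP//B3LYP-D3(BJ)/def2-SVP in the gas phase. The double-zeta geometry level has a reaction energy of -2.9 kcal/mol in electronic energy between the minima at the two ends of the path at B3LYP-D3(BJ)/def2-SVP in the gas phase. The two sides have a reaction energy of -17.6 kcal/mol in electronic energy between the separate, relaxed molecules of the two sides at ωB97M-V/def2-TZVP//B3LYP-D3(BJ)/def2-SVP in the gas phase. The blind forecast of -15.0 kcal/mol for the reaction energy in electronic energy between the separate, relaxed molecules of the two sides at ωB97M-V/def2-TZVP//B3LYP-D3(BJ)/def2-SVP in the gas phase lies 2.6 kcal/mol over the calculated value.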